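As drawn, the step is `O=[c:9]1[o:2][n:5][c:6](-[c:3]2cccc(-c3ccc(F)cc3)c2)[o:1]1>>O=[C:9]=[O:2].Fc1ccc(-c2ccc[c:3]([N:5]=[C:6]=[O:1])c2)cc1`. Read from the left, the reactant is a five-membered ring of C9, O2, N5, C6 and O1, and that ring bears two groups. C9, which stands between O1 and O2, carries a carbonyl oxygen outside the ring. C6, which stands between N5 and O1, carries a benzene ring through C3. N5 has O2 and C6 as its neighbours and bears no group of its own, and the same goes for O1 and O2 with their two ring neighbours each. The two ring carbons next to C3 each carry a hydrogen. Meta to C3, that benzene ring bears a second benzene ring, and this one has a fluorine para to its point of attachment.

As drawn, from left to right, this step is a loss of carbon dioxide from a dioxazolone to an isocyanate (the Lossen type).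

On the right stand two molecules. One is carbon dioxide, built from C9, O2 and the carbonyl oxygen of the reactant. The other is the isocyanate, in which N5 is bonded to C3 and to C6, and C6 to O1. Comparing the two sides gives one bond that forms and three that break. C3-N5 forms. C3-C6 breaks, N5-O2 breaks and C9-O1 breaks. The bonds between N5 and O2 and between C9 and O1 both belong to the five-membered ring, so the ring comes apart into two fragments. The bond between C3 and C6 links the ring to its benzene ring, so the aryl group changes its point of attachment from C6 to N5. C6-O1 rises to a double bond, and O2-C9 rises to a double bond. N5 and C6 stay bonded to each other, and so do C9 and O2. These changes all belong to the same step. The drawn ends name the bonds that differ; they give no positions along the path between them. The fluorine and both benzene rings reach the isocyanate with their drawn bonds unchanged, and C3 is the one atom of those rings whose bonding partner differs.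

Energies are electronic, at B3LYP-D3(BJ)/def2-SVP in the gas phase, counted from the minimum at the reactant end of the path; how far a bond has come means the share made of its change in Wiberg bond order between the path's two ends. This step's barrier is 42.3 kcal/mol and its reaction energy -45.8 kcal/mol. The saddle point in numbers: C3-N5 2.14 Å (bond order 0.18), C3-C6 1.53 Å (bond order 0.84), N5-O2 1.94 Å (bond order 0.35) and C9-O1 2.09 Å (bond order 0.22). On the mean the four forming and breaking bonds have come 45% of their way at the saddle point; the 65 steps of its class computed alike show a median of 45%, eight of ten between 44% and 46%: this step lies at that median. Of these steps the half with a reaction energy of -46.0 kcal/mol or under has its saddle points at a median of 45%, the other half at 46%: within a point of each other: in this class the two halves do not part; this step is of the less downhill half. Three classes computed alike, in the order of their median reaction energies, each with that median and with the median of how far the bonds have come at its saddle points: this step's class, 65 steps: -46.0 kcal/mol, 45%; a transfer of two hydrogens from an amine borane to a carbonyl group, 97 steps: -15.3 kcal/mol, 38%; a retro-hetero-Diels-Alder loss of carbon dioxide from a 3,6-dihydro-2-pyranone to a diene, 409 steps: -0.4 kcal/mol, 53%. Eight of ten or more of the steps of this step's class keep within one point of its median; allow for as much on a next step of the class.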